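The bond to be made and the bond to be broken in `CS[C:6](=[S:5])[O:8][c:2]1ccc(C2CCC2)cc1>>CS[C:6]([S:5][c:2]1ccc(C2CCC2)cc1)=[O:8]` both sit at C2. C2-S5 forms. C2-O8 breaks. The step drawn here, read from left to right, is a 1,3 shift of an aryl group from oxygen to sulfur in O-aryl thiono compounds. In the drawn structures, C2 is a carbon of the benzene ring, and it exchanges O8 for S5 as its neighbour. C6 stays bonded to both of these atoms and to the sulfur of the methylthio group. O8-C6 rises to a double bond and C6-S5 drops to a single bond. O8 and S5 are both attached to C6, so the migrating carbon passes between two atoms of one unit. The para position of the aryl group bears a cyclobutyl group, untouched in the drawing.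

How high is the saddle point that separates these two structures? What number does that height take in each kind of energy, and from which minimum is it counted? Where does the step end?

A convention comes before any number: the level is ωB97M-V/def2-TZVP//B3LYP-D3(BJ)/def2-SVP in the gas phase, the energies are given in electronic energy and a barrier is counted from the reactant at its lowest located minimum, unless something else is named. In the calculation the step has a barrier of 42.4 kcal/mol at ωB97M-V/def2-TZVP//B3LYP-D3(BJ)/def2-SVP in the gas phase, in electronic energy, above the reactant at its lowest located minimum.

The bare electronic energy is the beginning of the series of kinds. With the zero-point energy included, the same saddle point stands at a barrier of 40.7 kcal/mol at ωB97M-V/def2-TZVP//B3LYP-D3(BJ)/def2-SVP in the gas phase, in electronic energy with zero-point energy, above the reactant at its lowest located minimum. Enthalpy is the next kind, and the step then shows a barrier of 40.6 kcal/mol at ωB97M-V/def2-TZVP//B3LYP-D3(BJ)/def2-SVP in the gas phase, in enthalpy, above the reactant at its lowest located minimum. Free energy follows, with a barrier of 41.8 kcal/mol at ωB97M-V/def2-TZVP//B3LYP-D3(BJ)/def2-SVP in the gas phase, in free energy (harmonic, 1 atm), above the reactant at its lowest located minimum.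

How far does free energy move the barrier at B3LYP-D3(BJ)/def2-SVP? The barrier, counted from the reactant at its lowest located minimum, moves by 0.6 kcal/mol when free energy (harmonic, 1 atm) takes the place of electronic energy at B3LYP-D3(BJ)/def2-SVP in the gas phase: the two values count as about the same.

The low modes can be treated in a second way. That treatment brings a barrier of 41.1 kcal/mol at ωB97M-V/def2-TZVP//B3LYP-D3(BJ)/def2-SVP in the gas phase, in free energy (low modes after Grimme, 1 atm), above the reactant at its lowest located minimum.

One choice remains within the free energies. The standard state of a free energy is the reference concentration or pressure to which each dissolved or gaseous species is referred. The molar standard state yields a barrier of 41.8 kcal/mol at ωB97M-V/def2-TZVP//B3LYP-D3(BJ)/def2-SVP in the gas phase, in free energy (harmonic, 1 M), above the reactant at its lowest located minimum. Combined with the treatment of the low modes, it yields a barrier of 41.1 kcal/mol at ωB97M-V/def2-TZVP//B3LYP-D3(BJ)/def2-SVP in the gas phase, in free energy (low modes after Grimme, 1 M), above the reactant at its lowest located minimum.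

One molecule enters the step, so the starting point of the count is a minimum of that molecule. The path itself begins at a minimum of its own, and the count from there comes to a barrier of 42.4 kcal/mol at ωB97M-V/def2-TZVP//B3LYP-D3(BJ)/def2-SVP in the gas phase, in electronic energy, above the minimum at the reactant end of the path.

Where does the path end? The step has a -13.5 kcal/mol reaction energy at B3LYP-D3(BJ)/def2-SVP in the gas phase, in electronic energy, between the minima at the two ends of the path. The calculation gives a -14.9 kcal/mol reaction energy at ωB97M-V/def2-TZVP//B3LYP-D3(BJ)/def2-SVP in the gas phase, in electronic energy, between the minima at the two ends of the path.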